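Three bonds are at stake in `Clc1cccc([C:6]2([C:8](=[O:9])[N-:5][Br:2])CC2)c1>>Clc1cccc([C:6]2([N:5]=[C:8]=[O:9])CC2)c1.[Br-:2]`: C6-N5 forms, C6-C8 breaks and N5-Br2 breaks. The step drawn here, read from left to right, is a Hofmann rearrangement of an N-haloamide anion to an isocyanate and a halide ion. What else can you read off the drawing? The reactant carries a three-membered ring and a chlorophenyl group on one carbon, and its negative charge is drawn on nitrogen. On the right-hand side, that charge stands on the bromide ion. C8-N5 rises to a double bond.

How high is the saddle point between the two ends? And is there one answer, or several, once you choose a kind of energy and a point to count from? Take the convention first: unless something else is named, an energy here is an electronic energy at ωB97M-V/def2-TZVP on geometries from B3LYP-D3(BJ)/ma-def2-SVP (with p functions on hydrogen) in a conductor-like polarizable continuum model of water and a barrier is counted from the reactant at its lowest located minimum; the geometries were optimised in that medium too.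

Start from the bare electronic energy: the step has a barrier that comes to 18.3 kcal/mol in electronic energy above the reactant at its lowest located minimum at ωB97M-V/def2-TZVP//B3LYP-D3(BJ)/ma-def2-SVP (with p functions on hydrogen) in a conductor-like polarizable continuum model of water. Now walk through the kinds of energy, one at a time. What happens with zero-point energy? The step then has a barrier that comes to 16.7 kcal/mol in electronic energy with zero-point energy above the reactant at its lowest located minimum at ωB97M-V/def2-TZVP//B3LYP-D3(BJ)/ma-def2-SVP (with p functions on hydrogen) in a conductor-like polarizable continuum model of water. Next take enthalpy, and you find a barrier that comes to 17.0 kcal/mol in enthalpy above the reactant at its lowest located minimum at ωB97M-V/def2-TZVP//B3LYP-D3(BJ)/ma-def2-SVP (with p functions on hydrogen) in a conductor-like polarizable continuum model of water. With free energy you find a barrier that comes to 16.5 kcal/mol in free energy (harmonic, 1 atm) above the reactant at its lowest located minimum at ωB97M-V/def2-TZVP//B3LYP-D3(BJ)/ma-def2-SVP (with p functions on hydrogen) in a conductor-like polarizable continuum model of water.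

What about the soft vibrations? The treatment of low modes after Grimme places each vibration's entropy between that of a harmonic oscillator and that of a free rotor, closer to the rotor the softer the vibration is, while zero-point energy and enthalpy stay harmonic. Use that treatment and the step has a barrier that comes to 16.5 kcal/mol in free energy (low modes after Grimme, 1 atm) above the reactant at its lowest located minimum at ωB97M-V/def2-TZVP//B3LYP-D3(BJ)/ma-def2-SVP (with p functions on hydrogen) in a conductor-like polarizable continuum model of water.

And the standard state? Switch it, and the harmonic treatment gives a barrier that comes to 16.5 kcal/mol in free energy (harmonic, 1 M) above the reactant at its lowest located minimum at ωB97M-V/def2-TZVP//B3LYP-D3(BJ)/ma-def2-SVP (with p functions on hydrogen) in a conductor-like polarizable continuum model of water. The same switch with low modes after Grimme gives a barrier that comes to 16.5 kcal/mol in free energy (low modes after Grimme, 1 M) above the reactant at its lowest located minimum at ωB97M-V/def2-TZVP//B3LYP-D3(BJ)/ma-def2-SVP (with p functions on hydrogen) in a conductor-like polarizable continuum model of water.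

From where do you count? You have one reactant here, and so far every count has begun at its lowest located minimum. The minimum at the reactant end of the path is a starting point of its own. Return to electronic energy, count from that minimum, and the step has a barrier that comes to 18.4 kcal/mol in electronic energy above the minimum at the reactant end of the path at ωB97M-V/def2-TZVP//B3LYP-D3(BJ)/ma-def2-SVP (with p functions on hydrogen) in a conductor-like polarizable continuum model of water.

Where does the step lead? The step has a reaction energy that comes to -39.1 kcal/mol in electronic energy between the minima at the two ends of the path at ωB97M-V/def2-TZVP//B3LYP-D3(BJ)/ma-def2-SVP (with p functions on hydrogen) in a conductor-like polarizable continuum model of water. The step also has a reaction energy that comes to -42.0 kcal/mol in electronic energy between the minima at the two ends of the path at B3LYP-D3(BJ)/ma-def2-SVP (with p functions on hydrogen) in a conductor-like polarizable continuum model of water.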